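`C/[CH:1]=[CH:8]/[CH:3]=[CH2:9].O=C[C:4](F)=[CH2:7]`

I start with the ring in which the bonds change: C1, C8, C3, C9, C4 and C7, six reacting atoms at the saddle point of `C/[CH:1]=[CH:8]/[CH:3]=[CH2:9].O=C[C:4](F)=[CH2:7]>>C[C@H:1]1[CH:8]=[CH:3][CH2:9][C@:4](F)(C=O)[CH2:7]1`. As drawn, from left to right, this step is a Diels-Alder reaction. C9-C4 forms. C1-C7 forms. C4-C7 drops to a single bond. C3-C8 rises to a double bond, and C9-C3 and C8-C1 drop to single bonds. C4 carries the fluorine and the formyl group, and C1 carries the methyl group. That settles the bonds.

Now the levels. I take the saddle point and the minima on both sides as optimised at B3LYP-D3(BJ)/def2-SVP. Every other level is a single point on those geometries. How high is the barrier at each level? How far does each barrier stand from the one at the geometry's own level? And what does each level give for the reaction energy?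

I fix the setting now: the setting, unless another is named: electronic energy, B3LYP-D3(BJ)/def2-SVP, the gas phase, with a barrier measured from the separated molecules. The step comes out in the calculation with a 10.9 kcal/mol barrier above the separated molecules, in electronic energy at B3LYP-D3(BJ)/def2-SVP in the gas phase. My second entry is a 14.0 kcal/mol barrier above the separated molecules, in electronic energy at B3LYP-D3(BJ)/def2-TZVP//B3LYP-D3(BJ)/def2-SVP in the gas phase. My third entry is a 14.3 kcal/mol barrier above the separated molecules, in electronic energy at M06-2X/6-311+G(d,p)//B3LYP-D3(BJ)/def2-SVP in the gas phase. I write down a 16.1 kcal/mol barrier above the separated molecules, in electronic energy at M06-2X/def2-TZVP//B3LYP-D3(BJ)/def2-SVP in the gas phase as the fourth. The fifth entry is a 17.5 kcal/mol barrier above the separated molecules, in electronic energy at ωB97M-V/def2-TZVP//B3LYP-D3(BJ)/def2-SVP in the gas phase. I close the barriers with an 18.2 kcal/mol barrier above the separated molecules, in electronic energy at ωB97X-D/def2-TZVP//B3LYP-D3(BJ)/def2-SVP in the gas phase.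

Now the reaction energies, level by level in that order. I begin with a reaction energy that comes to -44.6 kcal/mol between the separate, relaxed molecules of the two sides, in electronic energy at B3LYP-D3(BJ)/def2-SVP in the gas phase. Second, I note a reaction energy that comes to -37.4 kcal/mol between the separate, relaxed molecules of the two sides, in electronic energy at B3LYP-D3(BJ)/def2-TZVP//B3LYP-D3(BJ)/def2-SVP in the gas phase. Third, I have a reaction energy that comes to -47.5 kcal/mol between the separate, relaxed molecules of the two sides, in electronic energy at M06-2X/6-311+G(d,p)//B3LYP-D3(BJ)/def2-SVP in the gas phase. The fourth entry is a reaction energy that comes to -44.9 kcal/mol between the separate, relaxed molecules of the two sides, in electronic energy at M06-2X/def2-TZVP//B3LYP-D3(BJ)/def2-SVP in the gas phase. The fifth entry is a reaction energy that comes to -47.0 kcal/mol between the separate, relaxed molecules of the two sides, in electronic energy at ωB97M-V/def2-TZVP//B3LYP-D3(BJ)/def2-SVP in the gas phase. I close this list with a reaction energy that comes to -45.2 kcal/mol between the separate, relaxed molecules of the two sides, in electronic energy at ωB97X-D/def2-TZVP//B3LYP-D3(BJ)/def2-SVP in the gas phase.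

Back to the barriers, one shift at a time. I begin here: set against B3LYP-D3(BJ)/def2-SVP, B3LYP-D3(BJ)/def2-TZVP//B3LYP-D3(BJ)/def2-SVP raises the barrier, counted from the separated molecules, by 3.1 kcal/mol; both barriers are in electronic energy in the gas phase. Next, set against B3LYP-D3(BJ)/def2-SVP, M06-2X/6-311+G(d,p)//B3LYP-D3(BJ)/def2-SVP raises the barrier, counted from the separated molecules, by 3.4 kcal/mol; both barriers are in electronic energy in the gas phase. Then, set against B3LYP-D3(BJ)/def2-SVP, M06-2X/def2-TZVP//B3LYP-D3(BJ)/def2-SVP raises the barrier, counted from the separated molecules, by 5.2 kcal/mol; both barriers are in electronic energy in the gas phase. I write down the next one too: set against B3LYP-D3(BJ)/def2-SVP, ωB97M-V/def2-TZVP//B3LYP-D3(BJ)/def2-SVP raises the barrier, counted from the separated molecules, by 6.6 kcal/mol; both barriers are in electronic energy in the gas phase. Finally, set against B3LYP-D3(BJ)/def2-SVP, ωB97X-D/def2-TZVP//B3LYP-D3(BJ)/def2-SVP raises the barrier, counted from the separated molecules, by 7.3 kcal/mol; both barriers are in electronic energy in the gas phase.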